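In `COC(=O)[N:2]=[N+:7]=[N-:1].N#CC[CH:5]=[CH2:9]>>COC(=O)[N:2]1[N:7]=[N:1][C@H:5](CC#N)[CH2:9]1`, the azide nitrogen N2 carries a methoxycarbonyl group, the alkene carbon C5 carries one hydrogen and a cyanomethyl group, and the alkene carbon C9 is a methylene end. As drawn, from left to right, this step is a 1,3-dipolar cycloaddition of an azide to an alkene. The azide `COC(=O)[N:2]=[N+:7]=[N-:1]` is a chain of three nitrogens, N2, N7 and N1, with a formal positive charge on N7 in the middle and a formal negative charge on the terminal N1. The alkene `[CH2:9]=[CH:5]CC#N` is also a nitrile, with C9 and C5 joined by the double bond. The product `COC(=O)[N:2]1[CH2:9][C@@H:5](CC#N)[N:1]=[N:7]1` is a single neutral molecule with a ring of five atoms: N2, N7, N1, C5 and C9. Two bonds form: N2-C9 joins the acylated nitrogen to the methylene end, and N1-C5 joins the terminal nitrogen to the substituted alkene carbon. N2-N7 drops to a single bond, and C9-C5 drops to a single bond. In the product, N2 has three neighbours: the carbonyl carbon, N7 and C9. C5 is a stereocentre, its four neighbours being hydrogen, N1, C9 and the cyanomethyl carbon, and the drawing shows one configuration. All energies are electronic energies in the gas phase; one set of geometries, optimised at B3LYP-D3(BJ)/def2-SVP, serves both levels; a reaction energy is the difference between the separate, relaxed molecules of the two sides. This step's reaction energy reads -29.6 kcal/mol at B3LYP-D3(BJ)/def2-SVP and -31.0 kcal/mol at ωB97M-V/def2-TZVP, a shift of -1.4 kcal/mol. Over 636 counted steps of this class, the shift has its median at -2.8 kcal/mol; -3.9 kcal/mol to -1.6 kcal/mol holds eight of ten; this step, one of those counted, lies over that span. On a further step of the class, take 2.8 kcal/mol off the value at B3LYP-D3(BJ)/def2-SVP, and the result estimates that step's reaction energy at ωB97M-V/def2-TZVP, usually to within 1.2 kcal/mol, that span's farthest reach from its median; that margin is on the change of level alone. Applied to this step, the rule turns -29.6 kcal/mol into -32.4 kcal/mol (less 2.8 kcal/mol); the calculation at ωB97M-V/def2-TZVP has -31.0 kcal/mol; the difference, 1.4 kcal/mol, is outside the margin.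

How often such an estimate holds was counted on some computed cases of the class; for further cases it may hold less often.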